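Which bonds have to be made and broken in `CC/[CH:8]=[CH:6]/[CH2:7][SiH:2](C)C>>CC[C@H:8]([CH:6]=[CH2:7])[SiH:2](C)C`, and what sits at the atoms that carry them?

As drawn, from left to right, this step is a 1,3-silyl shift of an allylsilane. The bond to be made is Si2-C8, and the bond to be broken is Si2-C7.

Take the reactant piece by piece. It is an open chain, with no ring anywhere. Si2 carries one hydrogen and two methyl groups, and these three stay on it through the step. Its fourth bond goes to C7, a methylene carbon. C7 is joined to C6, and C6 carries one hydrogen and a double bond to C8. C8 carries one hydrogen and an ethyl group. The double bond is drawn trans, with the ethyl group on C8 and C7 on C6 on opposite sides of it.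

Now read the three carbons C7, C6 and C8 from end to end. Silicon stands on one end of this unit and has to reach the other. Si2-C7 breaks and Si2-C8 forms. C6-C8 drops to a single bond, and C7-C6 rises to a double bond. C6 has no bond to silicon on either side of the arrow, and it keeps its one hydrogen. No hydrogen changes place anywhere in the molecule.

New in the product are the Si2-C8 bond and a terminal double bond, with C7 as its methylene end. C8 now bears Si2, the ethyl group, one hydrogen and C6: four different groups, drawn with a defined configuration.

Geometries from B3LYP-D3(BJ)/def2-SVP; on them electronic energies in the gas phase, barriers from the reactant at its lowest located minimum. This step's barrier is 53.0 kcal/mol at B3LYP/def2-SVP and 51.2 kcal/mol at B3LYP-D3(BJ)/def2-SVP: it moves by -1.8 kcal/mol. The 34 steps of its class computed alike show -1.9 kcal/mol in the median for that change, eight of ten between -2.8 kcal/mol and -0.3 kcal/mol: this step lies inside that span. For a next step of this class computed alike: add the class's median to the barrier at B3LYP/def2-SVP and allow for 1.6 kcal/mol: so near the sum came to the barrier at B3LYP-D3(BJ)/def2-SVP in eight of ten or more of these steps. Tried on this step: 51.1 kcal/mol expected, 51.2 kcal/mol found at B3LYP-D3(BJ)/def2-SVP: off by 0.1 kcal/mol, inside the allowance.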